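`COC(=O)c1ccc([C:8](=[O:7])[SiH:2](C)C)cc1`

Which bonds have to be made and broken here? Keep your eye on Si2-O7 and Si2-C8 as you read the reaction: `COC(=O)c1ccc([C:8](=[O:7])[SiH:2](C)C)cc1>>COC(=O)c1ccc([C:8][O:7][SiH:2](C)C)cc1`. As drawn, from left to right, this step is a 1,2-shift of silicon from carbon to oxygen in an acylsilane.

Let us take the reactant apart. You have a benzene ring with two groups on opposite ring carbons. One of them is a methyl ester. The other is the acyl group, and its carbon is C8. How many neighbours does C8 have? Three: the ring carbon, O7 through a double bond, and Si2 through a single bond. And what does silicon bear besides C8? Two methyl groups and one hydrogen. O7 is bonded to C8 alone, and in the reactant there is no bond between O7 and Si2.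

Now for the changes, all of them among these three atoms. Si2-O7 forms. Si2-C8 breaks. C8-O7 drops to a single bond. What is new in the product? O7 now links C8 and Si2 through two single bonds, and Si2 bears O7 where it bore C8. C8 now has two neighbours, the ring carbon and O7, with no hydrogen on it: as drawn, a carbene carbon.

The two barriers told here count from the reactant at its lowest located minimum; in this class one molecule passes through the saddle point; all at B3LYP-D3(BJ)/def2-SVP in the gas phase, the geometries and harmonic frequencies too. The energy that vibrations keep at absolute zero, the zero-point energy, differs between starting point and saddle point: that difference is added to the electronic barrier. In electronic energy the barrier is 36.5 kcal/mol, with zero-point energy 35.6 kcal/mol: this step's correction comes to -0.9 kcal/mol. Counted over 86 of the class's steps, the correction has a median of -0.8 kcal/mol; the middle four fifths reach from -1.1 kcal/mol to -0.4 kcal/mol; the step told here lies inside that range. On a further step of the class take 0.8 kcal/mol off the electronic barrier and keep a margin of 0.4 kcal/mol: that held in at least four of five counted steps. For this step the median correction gives 35.7 kcal/mol, the computed barrier 35.6 kcal/mol: a gap of 0.1 kcal/mol, inside the margin.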